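How high is the barrier when these rings turn about the bond that joins them? I start with the drawing. `[c:5]1(c(C)cc(C(N)=O)cc1)-[n:9]1c(CCC(O)=O)c[cH:3][c:6]1-[c:7]1[cH:2]cc(c[c:10]1[Cl:4])OC` The moving part is C6-C7, the bond between a pyrrole and a benzene ring with a methoxy group. The step is a biaryl-type turn through the plane. I want numbers for this turn. Both geometries and energies are those of OrbMol v2, which is a neural network potential. Now the drawing again. Next to the axis, C10 bears a chlorine, C2 bears a hydrogen, N9 bears an aryl ring and C3 bears a hydrogen. In the flat form N9 lines up with C2, and C3 with C10.

The forecaster began with the flanks of the bond: chlorine on the benzene side, the aryl group on N9 on the pyrrole side, and only H2 and H3 at the other positions. In the flat form in question, the forecaster saw the big groups on opposite sides of the bond, which made this the easier of the flat crossings, though the ipso carbon of the aryl ring pressed on H2 while the chlorine pressed on H3. The forecaster reasoned that the pyrrole splayed its substituents outward and eased both contacts compared with a biphenyl, and that bond angles could open and the rings could bend. The aryl ring on N9 was taken to stay roughly upright against the pyrrole, offering its face rather than its methyl group to H2. Regained conjugation across C6-C7 was thought to repay a little of the cost. All this led the forecaster to a middling barrier, and to a minimum strongly twisted yet short of perpendicular, as some conjugation survived and the pyrrole geometry relaxed the crowding.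

Now the calculation. Counting starts at the starting minimum, in gas-phase electronic energy. The path crosses a saddle point 8.2 kcal/mol above the start. The path started from a single starting conformer. The guess for the barrier, 10.0 kcal/mol, ended up 1.8 kcal/mol too high. The end lies at 0.1 kcal/mol against the start, which counts as level. The twist of one ring against the other moves from about 65° through 7° in the transition state to about 55°. The forecast of 62° for the twist at the start was about 3° too narrow. The torsion angle N9-C6-C7-C10 is 171° at the saddle. Now the tight spots. On the edge where N9 faces C2, the closest contact at the transition state is C5···H2 at 2.18 Å. On the edge where C3 faces C10, the closest contact at the saddle point is H3···Cl4 at 2.40 Å. Next, the joint itself. At the transition state C6-C7 comes to 1.48 Å; it is 1.47 Å in the form it leaves and 1.47 Å in the form it reaches. The angle C6-C7-C2 reads 122° in the transition state, against 120° in the form it leaves and 120° in the form it reaches. I note the pedigree of these numbers. The potential approximates ωB97M-V with def2-TZVPD. That settles this side of the turn. The passage with N9 facing C10 was not computed.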